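Two molecules meet in this case, the diene `Cl[C:8]1=[CH:6][CH:2]=[CH:5]C1` and the alkyne `O=[N+]([O-])[C:7]#[C:9]C(F)(F)F`. The diene is a five-membered ring: C8, C6, C2 and C5 carry the two double bonds, and a methylene closes the ring between C5 and C8. Chlorine sits on C8, at one end of the diene, while C5, at the other end, bears a hydrogen. In the alkyne the nitro group stands on C7 and the trifluoromethyl group on C9, with the triple bond C7-C9 between them. Each molecule thus has two unlike reacting ends, so the drawing allows two pairings.

The meta path is drawn as `Cl[C:8]1=[CH:6][CH:2]=[CH:5]C1.O=[N+]([O-])[C:7]#[C:9]C(F)(F)F>>O=[N+]([O-])[C:7]1=[C:9](C(F)(F)F)[C@:8]2(Cl)C[C@H:5]1[CH:2]=[CH:6]2`. Here C8-C9 forms and C5-C7 forms, which places the chlorine-bearing carbon next to the carbon with the trifluoromethyl group. The ortho path is drawn as `Cl[C:8]1=[CH:6][CH:2]=[CH:5]C1.O=[N+]([O-])[C:7]#[C:9]C(F)(F)F>>O=[N+]([O-])[C:7]1=[C:9](C(F)(F)F)[C@H:5]2C[C@:8]1(Cl)[CH:6]=[CH:2]2`. Here C8-C7 forms and C5-C9 forms, which places the chlorine-bearing carbon next to the carbon with the nitro group. The remaining changes are common to the two drawings: C8-C6 drops to a single bond, C2-C5 drops to a single bond, C6-C2 rises to a double bond, and C7-C9 drops from a triple to a double bond.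

What could be said about the two paths from the structures alone? The forecaster reasoned that the nitro group would leave C9 as the more electrophilic alkyne carbon. It reasoned that the lone pairs of chlorine would raise the density most at C5. The forecaster argued that C5 and C9 would therefore be the natural match. It thought that the meta pairing would go against the charge distribution. The forecaster judged that chlorine beside the trifluoromethyl group would be a worse contact than chlorine beside the nitro group. It judged that neither effect would be large. The forecaster expected that the ortho path would have the lower barrier.

Energies are given in electronic energy at ωB97M-V/def2-TZVP//B3LYP-D3(BJ)/def2-SVP in the gas phase and a barrier is counted from the separated molecules, unless something else is named. On the order of the two paths, the blind forecast that the ortho path would have the lower barrier holds: the barrier in electronic energy above the separated molecules at ωB97M-V/def2-TZVP//B3LYP-D3(BJ)/def2-SVP in the gas phase on the meta path, 5.6 kcal/mol, is higher than that on the ortho path, 4.4 kcal/mol. The blind forecast of 1.5 kcal/mol for the gap by which the ortho path would lie below the other, both barriers taken in electronic energy above the separated molecules at ωB97M-V/def2-TZVP//B3LYP-D3(BJ)/def2-SVP in the gas phase, came out 0.3 kcal/mol too large, which counts as a hit.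

How far have the new bonds come at each saddle point? On each path the reacting atoms form a ring of six atoms at the transition state. The bond orders are of Wiberg's kind, in the IAO basis, at B3LYP-D3(BJ)/def2-SVP. Consider the meta path. C8-C9 at the meta transition state, 2.46 Å, is longer than C5-C7, 2.22 Å. In terms of bond order, C8-C9 has made 22% of its change in bond order at the meta transition state, and C5-C7 has made 28% of its change in bond order.

The ortho path can be read in the same way. C8-C7 at the ortho transition state, 2.57 Å, is longer than C5-C9, 2.13 Å. Its bond orders tell a parallel account: C8-C7 has made 15% of its change in bond order at the ortho transition state, and C5-C9 has made 35% of its change in bond order. Comparing the two bonds of this path, at the ortho transition state, C8-C7 is less advanced than C5-C9. As for the position of the saddle points along the paths, the transition state is early in both paths.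

For the gap itself, the barrier in electronic energy above the separated molecules at ωB97M-V/def2-TZVP//B3LYP-D3(BJ)/def2-SVP in the gas phase of the ortho path lies 1.2 kcal/mol below that of the meta path. In the computed comparison, the ortho path is favoured over the meta path, of the paths computed.

What of the two ends of the paths? The two products differ in which alkyne carbon is bound to the chlorine-bearing carbon. The reaction energy in electronic energy between the separate, relaxed molecules of the two sides at ωB97M-V/def2-TZVP//B3LYP-D3(BJ)/def2-SVP in the gas phase on the meta path, -56.3 kcal/mol, and that on the ortho path, -56.3 kcal/mol, are about the same.

The same two saddle points can also be read with the method that supplied the geometries. The barrier in electronic energy above the separated molecules at B3LYP-D3(BJ)/def2-SVP in the gas phase on the ortho path, -1.8 kcal/mol, is lower than that on the meta path, 0.3 kcal/mol.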